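Question: which bonds change in this step, how high is its barrier, and what margin belongs on a further step of the same class? In the reactant `C/[N:3]=[C:8](C)/[CH:1]=[C:7](/C)[O:2][C:6](=O)C1CC1`, O2 carries the acyl carbon C6 and N3 carries a methyl group, and the product is `C[N:3](/[C:8](C)=[CH:1]\[C:7](C)=[O:2])[C:6](=O)C1CC1`. The step drawn here, read from left to right, is a 1,5-shift of an acyl group from oxygen to nitrogen. C6 is a carbonyl carbon, and its other substituent is a cyclopropyl group. O2 is bonded to C7, which bears a methyl group and is double-bonded to C1. C1 carries one hydrogen and is bonded to C8, which bears another methyl group and is double-bonded to N3. N3-C6 forms and O2-C6 breaks. C7-O2 rises to a double bond, which makes C7 a ketone carbon, and C8-C1 rises to a double bond. N3-C8 drops to a single bond, and C1-C7 drops to a single bond. In the product, N3 carries three carbon substituents, namely its methyl group, C6 and C8, and C6 with its carbonyl oxygen belongs to an amide group. Nothing was optimised in a solvent model: the gas-phase geometries are kept, and the energy in such a model is computed on them as they are; every barrier is taken from the reactant at its lowest located minimum; the level is B3LYP-D3(BJ)/def2-SVP throughout, and the kind of energy is electronic. This step's barrier stands at 5.8 kcal/mol in the gas phase and at 4.9 kcal/mol in a conductor-like polarizable continuum model of toluene; the shift with the change of medium is -0.9 kcal/mol. Among the steps counted for the class, 155 in all, the same change of medium shifts the barrier by -0.9 kcal/mol in the median, and by -1.5 kcal/mol to -0.2 kcal/mol in eight of ten; this step, itself counted, lies within that span. As for a further step of this class, the barrier in the conductor-like model of toluene is estimated as the one in the gas phase less 0.9 kcal/mol, the margin being 0.7 kcal/mol, the span's greatest distance from the median; the margin is on the shift alone, not on how true the continuum model is; with 0.7 kcal/mol of margin on 0.9 kcal/mol, eight cases of ten share the sign of the shift, while its size runs from -1.5 kcal/mol to -0.2 kcal/mol. Put to this step, the rule gives 5.8 kcal/mol less 0.9 kcal/mol, or 4.9 kcal/mol: to the tenth the barrier computed in the conductor-like model of toluene; without the 0.9 kcal/mol of the rule the gap is 0.9 kcal/mol.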